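`CC/[CH:5]=[CH:4]\[CH2:8][O:6][CH:9]=[CH2:2]`

Bonds first. C2-C5 forms. O6-C8 breaks. That is one new carbon-carbon bond and one lost carbon-oxygen bond, and I commit to that before anything else.

Now the molecule, with labels: `CC/[CH:5]=[CH:4]\[CH2:8][O:6][CH:9]=[CH2:2]`. I walk the chain. C2 is the terminal methylene end of the vinyl group. It is double-bonded to C9, and C9 carries O6. O6 is tied to the methylene C8. C8 is joined to C4, and C4 is double-bonded to C5, which bears the ethyl group. Six atoms in a row, with C2 and C5 as the two ends.

What happens to the bonds in between? C2-C9 drops to a single bond. C9-O6 rises to a double bond, and that gives the aldehyde. C4-C5 drops to a single bond. C8-C4 rises to a double bond, and that gives a new terminal vinyl group. The product is `CC[C@@H:5]([CH2:2][CH:9]=[O:6])[CH:4]=[CH2:8]`. C5 now holds four different groups and is a stereocentre.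

At the saddle point the reacting atoms form a ring of six atoms, in a chair shape.

Now I need energies, and I fix the convention before I name any: the level is B3LYP-D3(BJ)/def2-SVP in the gas phase and the energies are given in electronic energy, unless something else is named; a barrier is counted from the reactant at its lowest located minimum. The saddle point and the minima on both sides were optimised there. Every other level is a single point on those structures.

My questions are these. How high is the climb at the geometry's own level? What does each of the other levels give for the same saddle point? And by how much does each differ from the geometry's own level?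

Barriers come before anything else. The step has a 28.1 kcal/mol barrier in electronic energy above the reactant at its lowest located minimum at B3LYP-D3(BJ)/def2-SVP in the gas phase. I take the remaining levels by name, one after another. Next stands a 30.5 kcal/mol barrier in electronic energy above the reactant at its lowest located minimum at B3LYP/6-31G(d)//B3LYP-D3(BJ)/def2-SVP in the gas phase. Then comes a 26.3 kcal/mol barrier in electronic energy above the reactant at its lowest located minimum at B3LYP-D3(BJ)/6-31G(d)//B3LYP-D3(BJ)/def2-SVP in the gas phase. The fourth entry is a 33.5 kcal/mol barrier in electronic energy above the reactant at its lowest located minimum at M06-2X/6-31G(d)//B3LYP-D3(BJ)/def2-SVP in the gas phase. The list closes with a 34.1 kcal/mol barrier in electronic energy above the reactant at its lowest located minimum at M06-2X/def2-TZVP//B3LYP-D3(BJ)/def2-SVP in the gas phase.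

Now the shifts, in the same order of levels. Going from B3LYP-D3(BJ)/def2-SVP to B3LYP/6-31G(d)//B3LYP-D3(BJ)/def2-SVP, in electronic energy in the gas phase, raises the barrier, counted from the reactant at its lowest located minimum, by 2.4 kcal/mol. Going from B3LYP-D3(BJ)/def2-SVP to B3LYP-D3(BJ)/6-31G(d)//B3LYP-D3(BJ)/def2-SVP, in electronic energy in the gas phase, lowers the barrier, counted from the reactant at its lowest located minimum, by 1.8 kcal/mol. Going from B3LYP-D3(BJ)/def2-SVP to M06-2X/6-31G(d)//B3LYP-D3(BJ)/def2-SVP, in electronic energy in the gas phase, raises the barrier, counted from the reactant at its lowest located minimum, by 5.4 kcal/mol. Going from B3LYP-D3(BJ)/def2-SVP to M06-2X/def2-TZVP//B3LYP-D3(BJ)/def2-SVP, in electronic energy in the gas phase, raises the barrier, counted from the reactant at its lowest located minimum, by 6.1 kcal/mol.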